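The question is how high the barrier of the step `C[B:4](C)[C@H:8]1[CH:3]=[CH:9][CH:5]=[C:1]1c1cc(F)cc(F)c1>>C[B:4](C)[C@@H:3]1[CH:8]=[C:1](c2cc(F)cc(F)c2)[CH:5]=[CH:9]1` is and what its transition state looks like.

The forecaster's first thought on seeing the structures was that the empty p orbital on boron should let the dimethylboryl group pass from one ring carbon to the next. As drawn, from left to right, this step is a [1,5]-sigmatropic shift of a boryl group around a cyclopentadiene ring. The ring has five carbon atoms, and it keeps that size from left to right. On the left, C8 is the saturated ring carbon that holds boron and one hydrogen, and each of the other ring carbons is part of a double bond. On the right, C3 is the saturated ring carbon that holds boron and one hydrogen. C3 is a neighbour of C8. The difluorophenyl group stays on C1 on both sides. B4-C8 breaks and B4-C3 forms. In the ring, C8-C1 rises to a double bond and C9-C5 rises to a double bond, while C3-C9 drops to a single bond and C5-C1 drops to a single bond.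

The forecaster pictured boron bridging C3 and C8 at the transition state in a three-centre, two-electron arrangement. The forecaster reasoned that the empty orbital would overlap the ring pi system throughout the shift. The forecaster concluded that no bond would be wholly lost before the new one was partly made. The forecaster expected the shift to be an easy one because of this overlap. The forecaster assumed that the two methyl groups on boron would leave this course undisturbed. The forecaster expected B4-C8 to be stretched at the transition state, and it expected the same of B4-C3. Both were expected to lie beyond a normal boron-carbon single bond. The forecaster reasoned that a bridged structure would keep boron roughly equidistant from C3 and C8, and it concluded that the transition state would be central.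

Now to the calculation, beginning with the height of the climb. Unless something else is named, an energy here is an electronic energy at ωB97M-V/def2-TZVP on geometries from B3LYP-D3(BJ)/def2-SVP in the gas phase, and a barrier is counted from the minimum at the reactant end of the path. The calculation gives a barrier in electronic energy above the minimum at the reactant end of the path at ωB97M-V/def2-TZVP//B3LYP-D3(BJ)/def2-SVP in the gas phase that comes to 4.0 kcal/mol. The blind forecast of 12.0 kcal/mol for the barrier in electronic energy above the minimum at the reactant end of the path at ωB97M-V/def2-TZVP//B3LYP-D3(BJ)/def2-SVP in the gas phase was 8.0 kcal/mol too high. The step as a whole comes with a 1.8 kcal/mol reaction energy in electronic energy between the minima at the two ends of the path at ωB97M-V/def2-TZVP//B3LYP-D3(BJ)/def2-SVP in the gas phase.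

Attention now moves to the saddle point, which carries a single imaginary frequency of 248i cm-1. B4-C8 makes up 59% of the stretching of the two forming and breaking bonds in the imaginary mode, and B4-C3 makes up 41% of the stretching of the two forming and breaking bonds in the imaginary mode.

Next come the two bonds to boron, taken at the ends of the path and at the saddle point. The path opens with B4-C8 measuring 1.61 Å at the reactant end of the path and reaches B4-C8 measuring 1.82 Å at the transition state. On this length, the forecast of 1.82 Å for B4-C8 was exactly right, which counts as a hit. The path closes with B4-C3 measuring 1.62 Å at the product end of the path, and the saddle point shows B4-C3 measuring 1.76 Å at the transition state. For the new bond, the forecast of 1.92 Å for B4-C3 was 0.16 Å too long. B4-C8 at the transition state, 1.82 Å, is longer than B4-C3, 1.76 Å.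

The electronic side of the shift is the last thing to look at. Charges are IAO charges and bond orders are Wiberg bond orders in the IAO basis, at B3LYP-D3(BJ)/def2-SVP. The reactant end of the path has 0.34 e on B4 at the reactant end of the path, -0.24 e on C8 and -0.14 e on C3. The saddle point has 0.28 e on B4 at the transition state, -0.19 e on C8 and -0.19 e on C3.

The two bonds to boron show a B4-C3 bond order of 0.57 and a B4-C8 bond order of 0.49. The ring carries a C8-C1 bond order of 1.28 and a C9-C5 bond order of 1.50. Beside them stand a C3-C9 bond order of 1.25 and a C5-C1 bond order of 1.35.

How far have the bonds to boron come? B4-C3 has made 61% of its change in bond order, and B4-C8 has made 53% of its change in bond order. On average the two forming and breaking bonds stand at 57% of their change in bond order, with a synchronicity of 0.92 at the transition state. The blind forecast that the transition state would be central holds: the transition state is central.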